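`N#CC[C:4]#[N+:9][S-:1].CC[C:8](C1CC1)=[O:3]>>CC[C@@:8]1(C2CC2)[S:1][N:9]=[C:4](CC#N)[O:3]1`

`FC(F)(F)[C:4]#[N+:9][S-:1].CC[C:8](C1CC1)=[O:3]>>CC[C@:8]1(C2CC2)[S:1][N:9]=[C:4](C(F)(F)F)[O:3]1`

Each of the two reactions drawn here, read from left to right, is a 1,3-dipolar cycloaddition of a nitrile sulfide to a carbonyl group.

Both reactions use the same carbonyl partner, ethyl cyclopropyl ketone, whose carbonyl carbon C8 carries an ethyl group and a cyclopropyl group and is double-bonded to O3. In both, the other partner is a nitrile sulfide, an open chain of C4, N9 and S1 with a triple bond C4-N9, a positive formal charge on N9 and a negative formal charge on S1. The same two bonds form in the cyanomethyl member and the trifluoromethyl member: C4-O3 forms and S1-C8 forms. No bond is drawn as breaking outright: C4-N9 drops to a double bond and O3-C8 drops to a single bond. The one group that is changed sits on C4, an atom that gains a bond. In the cyanomethyl member, the first reaction drawn, it is a methylene carbon bearing a cyano group; in the trifluoromethyl member, the second drawn, it is a carbon bearing three fluorine atoms. Each product is neutral and holds a five-membered ring of one oxygen, one sulfur, one nitrogen and two carbons. Within it, C8 now bears O3 and S1 beside its ethyl and cyclopropyl groups, and the varied group stays on C4.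

Both members' barriers are counted from the separated molecules; the energies at both levels rest on the geometries optimised at B3LYP-D3(BJ)/def2-SVP; the kind of energy and the medium stay the same throughout: electronic energy, in the gas phase; gaps of 1.0 kcal/mol or less are left uncalled.

At M06-2X/def2-TZVP the calculation gives 7.3 kcal/mol for the cyanomethyl member and 8.6 kcal/mol for the trifluoromethyl member; the cyanomethyl member's is the lower by 1.3 kcal/mol.

For the cyanomethyl member the barrier at ωB97M-V/def2-TZVP is 4.7 kcal/mol, for the trifluoromethyl member it is 6.6 kcal/mol; between the two lies a gap of 1.9 kcal/mol, the cyanomethyl member being the lower.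

The change from M06-2X/def2-TZVP to ωB97M-V/def2-TZVP moves the cyanomethyl member's barrier by -2.6 kcal/mol and the trifluoromethyl member's by -2.0 kcal/mol; the gap between the two, counted as the trifluoromethyl member's barrier less the cyanomethyl member's, changes from +1.3 kcal/mol to +1.9 kcal/mol, by 0.6 kcal/mol.

Over 31 counted pairs, made of 31 reactions of this class, barriers move by 1.9 kcal/mol in the median, gaps by 0.4 kcal/mol, each taken without its sign; in eight of ten pairs the gap moves by 0.6 kcal/mol at most; where the gap is called at M06-2X/def2-TZVP, in 25 pairs, the order holds at ωB97M-V/def2-TZVP in 25, turns in none and is too close to call in none; the count holds this pair too.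

As for a further pair of this class, the gap at ωB97M-V/def2-TZVP is estimated as the gap at M06-2X/def2-TZVP, plus or minus 0.6 kcal/mol in eight cases of ten; a single barrier is another matter: its median move, 1.9 kcal/mol, is at least twice the gap's, 0.4 kcal/mol; what is counted is how the change of level carries through a pair, not the error of either level.

Worked on this pair: a move of 0.6 kcal/mol, within the 0.6 kcal/mol that eight of ten keep; and the order stands: the lower barrier is the cyanomethyl member's at M06-2X/def2-TZVP and at ωB97M-V/def2-TZVP.

How often such an estimate holds was counted on some computed cases of the class; for further cases it may hold less often.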